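In `Cc1ccc([C:9]#[C:1][CH2:5][N+:7](C)(C)[O-:8])cc1>>Cc1ccc([C:9](=[C:1]=[CH2:5])[O:8][N:7](C)C)cc1`, C9-O8 has to be made and C5-N7 has to be broken. The step drawn here, read from left to right, is a [2,3] shift of propargylamine N-oxides to O-allenyl hydroxylamines. The reactant is an amine oxide: N7 bears a formal positive charge, O8 bears a formal negative charge, and N7 carries two methyl groups and the methylene carbon C5. C5 is joined to C1, and C1 is triple-bonded to C9. C9, the far end of the alkyne, carries a benzene ring with a methyl group para to it. O8 attacks C9, and the new C9-O8 bond forms while C5-N7 breaks. C1-C5 rises to a double bond, and C9-C1 drops from a triple to a double bond. The product is an allene with C5 as its terminal methylene carbon, C1 as its central carbon and C9 as its substituted end. C9 now holds both the aryl ring and O8. N7 is a neutral amine nitrogen bonded to O8, and neither N7 nor O8 bears a formal charge. Every barrier here is an electronic energy at B3LYP-D3(BJ)/def2-SVP; a barrier is counted from the reactant at its lowest located minimum; the geometries are those optimised in the gas phase, and a solvent model enters by single-point energies on them. From a conductor-like polarizable continuum model of acetonitrile to the SMD (solvation model based on density) continuum model of acetonitrile this step's barrier goes from 17.6 kcal/mol to 15.9 kcal/mol: a change of -1.7 kcal/mol. Across the 36 steps counted in this class, eight of ten shifts lie from -1.7 kcal/mol to -0.8 kcal/mol, around a median of -1.1 kcal/mol; this step, itself counted, lies at the lower edge of that span. Turning to a further step of this class, take 1.1 kcal/mol off its barrier in the conductor-like model of acetonitrile to estimate the one in the SMD model of acetonitrile, in most cases within 0.6 kcal/mol (so far does the span reach from its median); the margin tells how well the one model's barrier can stand in for the other's, nothing on either model's accuracy; with 0.6 kcal/mol of margin on 1.1 kcal/mol, eight cases of ten share the sign of the shift, while its size runs from -1.7 kcal/mol to -0.8 kcal/mol: which way is settled, how far is not. Carried out on this step, the rule gives 17.6 kcal/mol less 1.1 kcal/mol, that is 16.5 kcal/mol; computed in the SMD model of acetonitrile, the barrier is 15.9 kcal/mol, a distance of 0.6 kcal/mol, inside the margin; without the 1.1 kcal/mol of the rule the gap is 1.7 kcal/mol.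

How often such an estimate holds was counted on some computed cases of the class; for further cases it may hold less often.

On the same geometries the more reliable ωB97M-V/def2-TZVP puts this step's gas-phase barrier 10.0 kcal/mol higher than B3LYP-D3(BJ)/def2-SVP does.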